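Which groups sit at the reacting atoms of `C[C:9]([CH3:8])=[C:7](C)[N-:1][N+:6]#[C:4]c1ccc(C#N)cc1>>C[C:9](=[CH2:8])/[C:7](C)=[N:1]\[N:6]=[CH:4]\c1ccc(C#N)cc1`? C8 is a methyl carbon on C9, and C9 bears a second methyl group and a double bond to C7. C7 carries a methyl group of its own and N1, the atom with the formal negative charge. N1 is joined to N6, the atom with the formal positive charge, and N6 is triple-bonded to C4. C4 bears no hydrogen; its other partner is a benzene ring with a cyano group para to C4.

The step drawn here, read from left to right, is a [1,6] shift of hydrogen from a methyl group, cis to the dipole on the far carbon of the vinyl group, to the nitrile carbon of an N-vinyl nitrile imine, giving an azine. This shift is one of two rival steps of this nitrile imine, and this calculation does not show it to beat the other, ring closure to a 4H-pyrazole.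

Which bonds change, and between which named atoms? H8 passes from C8 to C4: H8-C8 breaks and H8-C4 forms. C8-C9 rises to a double bond. C9-C7 drops to a single bond. C7-N1 rises to a double bond. N6-C4 drops to a double bond.

Where do the two ends of the shift lie? C8, C9, C7, N1, N6 and C4 form an open chain of six atoms, with C8 at one end and C4 at the other.

What stands at those ends in the product? C8 is a methylene end with two hydrogens, and C4 bears the former H8, the benzene ring and N6. N1 and N6 carry no formal charge there.

Barriers are told in electronic energy, at B3LYP-D3(BJ)/def2-SVP; every structure stays as optimised in the gas phase; a solvent model changes the energy alone; every barrier is taken from the reactant at its lowest located minimum. From the gas phase to a conductor-like polarizable continuum model of acetonitrile this step's barrier goes from 24.0 kcal/mol to 23.9 kcal/mol; the shift with the change of medium is -0.1 kcal/mol. Looking at all 99 counted steps of this class, the barrier shifts by a median of -0.7 kcal/mol, in eight of ten steps by -1.1 kcal/mol to -0.3 kcal/mol; this step belongs to those counted and lies above that span. When a further step of the class is taken up, the barrier in the gas phase less 0.7 kcal/mol serves as the estimate of the one in the conductor-like model of acetonitrile; the margin that goes with the estimate is 0.4 kcal/mol, the farthest that the span runs from its median; what the margin covers is the shift's spread among the counted steps, not a model's error; at 0.4 kcal/mol the margin is over half of the median's 0.7 kcal/mol: the rule says which way the barrier shifts rather than how far. Worked through for this step, 24.0 kcal/mol less 0.7 kcal/mol equals 23.3 kcal/mol; the calculation in the conductor-like model of acetonitrile gives 23.9 kcal/mol; the gap, 0.6 kcal/mol, lies outside the margin; without the 0.7 kcal/mol of the rule the gap is 0.1 kcal/mol, the smaller of the two: here the 0.7 kcal/mol takes the estimate further off.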